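`C[C@]1([N+](=O)[O-])C[C@@H:4]2[N:9]=[N:6][C@@:2]1(C)[N:5]=[N:3]2`

Student: How high is the barrier for this step, and how can one saddle point carry several numbers?

Tutor: Start with the drawing. C2 carries a methyl group and is bonded to a ring carbon that bears a methyl group and a nitro group. C4 carries one hydrogen and is bonded to a methylene carbon, and that methylene links to the same nitro-bearing carbon. Two nitrogen bridges also join C2 and C4: N5 and N3 on one side, N6 and N9 on the other, each pair joined by a double bond. Here is the step: `C[C@]1([N+](=O)[O-])C[C@@H:4]2[N:9]=[N:6][C@@:2]1(C)[N:5]=[N:3]2>>C[C@]1([N+](=O)[O-])C[CH:4]=[N:9][N:6]=[C:2]1C.[N:3]#[N:5]`. The step drawn here, read from left to right, is a retro-Diels-Alder loss of dinitrogen from the bicyclic adduct of an azine and an alkene.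

Compare the two sides. C2-N5 breaks and N3-C4 breaks in the same step. C2-N6 rises to a double bond, C4-N9 rises to a double bond, N3-N5 rises to a triple bond, and N9-N6 drops to a single bond. N3 and N5 leave as dinitrogen.

How high is the climb to the saddle point? Which kind of energy is being quoted, and from which starting point?

Let us fix the convention: barriers are counted from the reactant at its lowest located minimum; unless something else is named they are given in electronic energy, in the gas phase, at ωB97M-V/def2-TZVP//B3LYP-D3(BJ)/def2-SVP. On that footing the step has an 11.7 kcal/mol barrier in electronic energy above the reactant at its lowest located minimum at ωB97M-V/def2-TZVP//B3LYP-D3(BJ)/def2-SVP in the gas phase.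

That is the bare figure, and the other kinds of energy build on it. Next comes the zero-point energy of the vibrations. With it included, the step has a 9.9 kcal/mol barrier in electronic energy with zero-point energy above the reactant at its lowest located minimum at ωB97M-V/def2-TZVP//B3LYP-D3(BJ)/def2-SVP in the gas phase.

The enthalpy of activation is the difference in enthalpy between the saddle point and the reactant, the heat taken up in reaching the saddle point at constant pressure. For this saddle point the calculation has a 10.1 kcal/mol barrier in enthalpy above the reactant at its lowest located minimum at ωB97M-V/def2-TZVP//B3LYP-D3(BJ)/def2-SVP in the gas phase.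

Free energy is the next kind, with every vibration treated as harmonic. The calculation arrives at a 9.5 kcal/mol barrier in free energy (harmonic, 1 atm) above the reactant at its lowest located minimum at ωB97M-V/def2-TZVP//B3LYP-D3(BJ)/def2-SVP in the gas phase.

The low modes can also be handled after Grimme. So handled, the step carries a 9.6 kcal/mol barrier in free energy (low modes after Grimme, 1 atm) above the reactant at its lowest located minimum at ωB97M-V/def2-TZVP//B3LYP-D3(BJ)/def2-SVP in the gas phase. As a shift, going from electronic energy to free energy (low modes after Grimme, 1 atm) at B3LYP-D3(BJ)/def2-SVP in the gas phase lowers the barrier, counted from the reactant at its lowest located minimum, by 2.1 kcal/mol.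

The standard state is the last setting to change, from a pressure to a concentration. The step then carries a 9.5 kcal/mol barrier in free energy (harmonic, 1 M) above the reactant at its lowest located minimum at ωB97M-V/def2-TZVP//B3LYP-D3(BJ)/def2-SVP in the gas phase and a 9.6 kcal/mol barrier in free energy (low modes after Grimme, 1 M) above the reactant at its lowest located minimum at ωB97M-V/def2-TZVP//B3LYP-D3(BJ)/def2-SVP in the gas phase.

One question remains: where does the count begin? This reactant is a single molecule. The path itself offers a starting point too. From there, the step has an 11.7 kcal/mol barrier in electronic energy above the minimum at the reactant end of the path at ωB97M-V/def2-TZVP//B3LYP-D3(BJ)/def2-SVP in the gas phase.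

Where does the step lead? The products are `CC1=NN=CC[C@]1(C)[N+](=O)[O-]` and `N#N`. The step closes with a reaction energy in electronic energy between the minima at the two ends of the path at ωB97M-V/def2-TZVP//B3LYP-D3(BJ)/def2-SVP in the gas phase that comes to -40.5 kcal/mol. Beside it stands a reaction energy in electronic energy between the minima at the two ends of the path at B3LYP-D3(BJ)/def2-SVP in the gas phase that comes to -38.2 kcal/mol.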